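Look at the two molecules and ask what sits on the reacting atoms. In `Cl[C:2]#[N+:8][O-:6]`, a chlorine sits on C2, and C2 is joined by a triple bond to N8, which carries O6. N8 bears the formal positive charge and O6 the formal negative one. In `CCOC(=O)[C:1]#[CH:3]`, C1 and C3 share a triple bond: C1 carries the ethyl ester group, and C3 carries a hydrogen.

Written out, the step is `Cl[C:2]#[N+:8][O-:6].CCOC(=O)[C:1]#[CH:3]>>CCOC(=O)[c:1]1[o:6][n:8][c:2](Cl)[cH:3]1`. As drawn, from left to right, this step is a 1,3-dipolar cycloaddition of a nitrile oxide to an alkyne.

Which bonds must form? Compare the two sides and you find them: C2-C3 forms, and O6-C1 forms. The chlorine stays on C2 and the ester group stays on C1. The product has a ring of five atoms, running C1, O6, N8, C2, C3. At the saddle point, the reacting atoms form a ring of five atoms. That saddle point and the minima on both sides were optimised at B3LYP-D3(BJ)/def2-SVP, and every other level you meet today is a single point on those geometries.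

So what is open? How high is the barrier at each level? What does the reaction energy come to at each? And how far does each barrier lie from the one at the geometry's own level?

Now the energies. What follows is electronic energy at B3LYP-D3(BJ)/def2-SVP in the gas phase, with each barrier counted from the separated molecules, wherever nothing else is named. Start at the geometry's own level, where the calculation gives a barrier of 4.0 kcal/mol above the separated molecules, in electronic energy at B3LYP-D3(BJ)/def2-SVP in the gas phase. Change the basis set, and what comes out? On those geometries, you get a barrier of 2.1 kcal/mol above the separated molecules, in electronic energy at B3LYP-D3(BJ)/6-31G(d)//B3LYP-D3(BJ)/def2-SVP in the gas phase. Another basis set brings a barrier of 6.4 kcal/mol above the separated molecules, in electronic energy at B3LYP-D3(BJ)/def2-TZVP//B3LYP-D3(BJ)/def2-SVP in the gas phase. And the remaining level on your list? On the same geometries, it comes to a barrier of 11.7 kcal/mol above the separated molecules, in electronic energy at M06-2X/def2-TZVP//B3LYP-D3(BJ)/def2-SVP in the gas phase.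

What about the two ends of the step? At the geometry's own level, you have a reaction energy of -93.7 kcal/mol between the separate, relaxed molecules of the two sides, in electronic energy at B3LYP-D3(BJ)/def2-SVP in the gas phase. The next level yields a reaction energy of -99.3 kcal/mol between the separate, relaxed molecules of the two sides, in electronic energy at B3LYP-D3(BJ)/6-31G(d)//B3LYP-D3(BJ)/def2-SVP in the gas phase. The one after it brings a reaction energy of -88.7 kcal/mol between the separate, relaxed molecules of the two sides, in electronic energy at B3LYP-D3(BJ)/def2-TZVP//B3LYP-D3(BJ)/def2-SVP in the gas phase. The remaining one comes to a reaction energy of -93.1 kcal/mol between the separate, relaxed molecules of the two sides, in electronic energy at M06-2X/def2-TZVP//B3LYP-D3(BJ)/def2-SVP in the gas phase.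

Now set each barrier beside the one at the geometry's own level, and take the levels in the same order. How large is each shift? Set against B3LYP-D3(BJ)/def2-SVP, B3LYP-D3(BJ)/6-31G(d)//B3LYP-D3(BJ)/def2-SVP lowers the barrier, counted from the separated molecules, by 1.9 kcal/mol; both barriers are in electronic energy in the gas phase. Next, set against B3LYP-D3(BJ)/def2-SVP, B3LYP-D3(BJ)/def2-TZVP//B3LYP-D3(BJ)/def2-SVP raises the barrier, counted from the separated molecules, by 2.4 kcal/mol; both barriers are in electronic energy in the gas phase. And for the remaining level, set against B3LYP-D3(BJ)/def2-SVP, M06-2X/def2-TZVP//B3LYP-D3(BJ)/def2-SVP raises the barrier, counted from the separated molecules, by 7.7 kcal/mol; both barriers are in electronic energy in the gas phase.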